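`ClC(Cl)(Cl)[C:8]([O:2][C@H:3](c1ccccn1)[CH:7]=[CH2:1])=[NH:4]`

At the saddle point the reacting atoms form a ring of six atoms, N4, C8, O2, C3, C7 and C1, in a chair shape, for the step `ClC(Cl)(Cl)[C:8]([O:2][C@H:3](c1ccccn1)[CH:7]=[CH2:1])=[NH:4]>>ClC(Cl)(Cl)[C:8](=[O:2])[NH:4][CH2:1]/[CH:7]=[CH:3]/c1ccccn1`. The step drawn here, read from left to right, is a [3,3]-sigmatropic rearrangement of an allylic imidate to an amide (the Overman type). In the reactant O2 joins C3 to C8. C8 also carries the trichloromethyl group and stands doubly bonded to N4, and C3 also carries the pyridine ring and the vinyl group of C7 and C1. Across the ring the new bond N4-C1 forms and O2-C3 breaks. C8-O2 rises to a double bond and N4-C8 drops to a single bond. C3-C7 rises to a double bond and C7-C1 drops to a single bond.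

The saddle point and the minima on both sides were optimised at B3LYP-D3(BJ)/def2-SVP, and each further level is a single point on those geometries. How far does each level stand from the geometry's own? How high is the barrier at each of them? And what reaction energy belongs to each?

Throughout, energies are given in electronic energy at B3LYP-D3(BJ)/def2-SVP in the gas phase, unless something else is named, and a barrier is counted from the reactant at its lowest located minimum.

The sequence opens with a single point on another basis set: with B3LYP-D3(BJ)/def2-SVP as the reference, B3LYP/6-31G(d)//B3LYP-D3(BJ)/def2-SVP gives a barrier, counted from the reactant at its lowest located minimum, that is 1.1 kcal/mol higher, in electronic energy in the gas phase (this shift includes the effect of dropping the dispersion correction). The same basis set appears in the next single point: with B3LYP-D3(BJ)/def2-SVP as the reference, B3LYP-D3(BJ)/6-31G(d)//B3LYP-D3(BJ)/def2-SVP gives a barrier, counted from the reactant at its lowest located minimum, that is 1.4 kcal/mol lower, in electronic energy in the gas phase. A different functional and a different basis set enter with the third single point: with B3LYP-D3(BJ)/def2-SVP as the reference, M06-2X/6-311+G(d,p)//B3LYP-D3(BJ)/def2-SVP gives a barrier, counted from the reactant at its lowest located minimum, that is 8.5 kcal/mol higher, in electronic energy in the gas phase. Another functional enters with the remaining two single points, which differ from each other in basis set. On the basis set of the geometry, with B3LYP-D3(BJ)/def2-SVP as the reference, ωB97X-D/def2-SVP//B3LYP-D3(BJ)/def2-SVP gives a barrier, counted from the reactant at its lowest located minimum, that is 8.2 kcal/mol higher, in electronic energy in the gas phase. On the other basis set, with B3LYP-D3(BJ)/def2-SVP as the reference, ωB97X-D/def2-TZVP//B3LYP-D3(BJ)/def2-SVP gives a barrier, counted from the reactant at its lowest located minimum, that is 7.0 kcal/mol higher, in electronic energy in the gas phase.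

Set out level by level, the barrier in electronic energy above the reactant at its lowest located minimum in the gas phase, always with the saddle point and the minima on both sides as optimised at B3LYP-D3(BJ)/def2-SVP, comes to 25.2 kcal/mol at B3LYP-D3(BJ)/def2-SVP, 26.3 kcal/mol at B3LYP/6-31G(d), 23.8 kcal/mol at B3LYP-D3(BJ)/6-31G(d), 33.7 kcal/mol at M06-2X/6-311+G(d,p), 33.4 kcal/mol at ωB97X-D/def2-SVP and 32.2 kcal/mol at ωB97X-D/def2-TZVP.

Now the other end of the path, the product against the reactant. The geometry's own level returns a -25.5 kcal/mol reaction energy between the reactant and the product, each at its lowest located minimum, in electronic energy at B3LYP-D3(BJ)/def2-SVP in the gas phase. The opening single point of the sequence has a -25.2 kcal/mol reaction energy between the reactant and the product, each at its lowest located minimum, in electronic energy at B3LYP/6-31G(d)//B3LYP-D3(BJ)/def2-SVP in the gas phase. Its neighbour on the same basis set has a -23.8 kcal/mol reaction energy between the reactant and the product, each at its lowest located minimum, in electronic energy at B3LYP-D3(BJ)/6-31G(d)//B3LYP-D3(BJ)/def2-SVP in the gas phase. The third single point carries a -20.8 kcal/mol reaction energy between the reactant and the product, each at its lowest located minimum, in electronic energy at M06-2X/6-311+G(d,p)//B3LYP-D3(BJ)/def2-SVP in the gas phase. The fourth gives a -25.9 kcal/mol reaction energy between the reactant and the product, each at its lowest located minimum, in electronic energy at ωB97X-D/def2-SVP//B3LYP-D3(BJ)/def2-SVP in the gas phase. The fifth comes with a -23.8 kcal/mol reaction energy between the reactant and the product, each at its lowest located minimum, in electronic energy at ωB97X-D/def2-TZVP//B3LYP-D3(BJ)/def2-SVP in the gas phase.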